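`c1c2c(ccc1)nc1c(N(C(=O)C)C[CH:2]=[CH2:5])[c:9]cc3N(CCN(CC)CC)Nc2c13`

At the transition state of this ring closure, how far is C5 from the radical carbon C9, and how high is the barrier?

The reaction as drawn is `c1c2c(ccc1)nc1c(N(C(=O)C)C[CH:2]=[CH2:5])[c:9]cc3N(CCN(CC)CC)Nc2c13>>c12nc3c(cccc3)c3NN(c(c[c:9]4c2N(C[CH:2][CH2:5]4)C(=O)C)c31)CCN(CC)CC`. What happens here is an attack of an aryl radical on an allyl group that closes a six-membered ring.

In the reactant, C9 is the aryl carbon that carries the radical. The neighbouring ring carbon bears a nitrogen, and that nitrogen carries an acetyl group and the allyl group. The allyl group holds the double bond between C2 and C5, with C5 as its methylene end. One bond forms, C5-C9. C5-C2, a double bond in the reactant, turns into a single bond. In the product, C5 is a ring methylene carbon bonded to C9, and the radical centre is C2.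

Two questions are open. How long is the forming bond at the transition state, and how long is the double bond that it attacks? The computation returns C5-C9 measuring 2.33 Å in the transition state, beside C5-C2 measuring 1.35 Å in the transition state. For the alkene bond, the computed structure has C5-C2 of length 1.32 Å at the reactant end of the path. The new ring bond and the former double bond appear as C5-C9 at 1.51 Å at the product end of the path and C5-C2 at 1.49 Å at the path's end.

Now the energies: how large is the barrier, and where does the step finish? For the numbers that answer this, numbers mean gas-phase electronic energy, measured from the minimum at the start of the path. Both energies and geometries were obtained with the neural network potential OrbMol v2. The closure of the ring has a 4.4 kcal/mol barrier. For the step as a whole, the calculation finds a -36.5 kcal/mol reaction energy from one end of the path to the other. A single starting conformer stands behind the barrier. The potential was trained to match ωB97M-V with def2-TZVPD.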